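Two bonds have to be made in `Cl[C:2]1=[CH:5]C[CH:6]=[CH:8]1.C1COC([CH:3]=[O:1])O1>>Cl[C:2]1=[CH:8][C@H:6]2C[C@@H:5]1[O:1][C@@H:3]2C1OCCO1`: C6-C3 and C5-O1. They join C5 and C6, the two ends of the diene unit, to O1 and C3, the two atoms of the carbonyl group. In the same step C6-C8, C2-C5 and C3-O1 each drop to a single bond, and C8-C2 rises to a double bond. The chlorine stays on C2, and the five-membered ring with its two oxygens stays on C3. At the transition state the reacting atoms form a ring of six atoms, and the shape is exo.

As drawn, from left to right, this step is a hetero-Diels-Alder reaction of a diene with a heterodienophile.

How high does the calculation place the saddle point, and is that height one number or several? Every energy needs a frame, and this text uses the setting, unless another is named: electronic energy, ωB97M-V/def2-TZVP//B3LYP-D3(BJ)/def2-SVP, the gas phase, with a barrier measured from the separated molecules. The calculation gives a 16.5 kcal/mol barrier in electronic energy above the separated molecules at ωB97M-V/def2-TZVP//B3LYP-D3(BJ)/def2-SVP in the gas phase.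

From where is that climb counted? The two partners can also begin as a complex, and the same saddle point then stands at a 22.5 kcal/mol barrier in electronic energy above the complex of the two partners at ωB97M-V/def2-TZVP//B3LYP-D3(BJ)/def2-SVP in the gas phase. How far apart do the two zeros lie at the level of the geometry? There, counted from the complex of the two partners the barrier in electronic energy at B3LYP-D3(BJ)/def2-SVP in the gas phase is 8.2 kcal/mol higher than counted from the separated molecules. The depth of the complex is no sharp number here: in a double-zeta basis close partners borrow each other's basis functions, and that lowers both the complex and the transition state by a few kcal/mol against the separated molecules.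

What becomes of the barrier when the same geometries go to other levels? The barrier in electronic energy above the separated molecules in the gas phase, always with the saddle point and the minima on both sides as optimised at B3LYP-D3(BJ)/def2-SVP, comes to 11.4 kcal/mol at B3LYP-D3(BJ)/def2-SVP, 18.7 kcal/mol at B3LYP/6-31G(d), 15.7 kcal/mol at M06-2X/6-311+G(d,p), 16.9 kcal/mol at ωB97X-D/6-311+G(d,p) and 16.5 kcal/mol at ωB97M-V/def2-TZVP. Set against the geometry's own level, going from B3LYP-D3(BJ)/def2-SVP to B3LYP/6-31G(d)//B3LYP-D3(BJ)/def2-SVP, in electronic energy in the gas phase, raises the barrier, counted from the separated molecules, by 7.3 kcal/mol. In the same comparison, going from B3LYP-D3(BJ)/def2-SVP to M06-2X/6-311+G(d,p)//B3LYP-D3(BJ)/def2-SVP, in electronic energy in the gas phase, raises the barrier, counted from the separated molecules, by 4.3 kcal/mol. Likewise, going from B3LYP-D3(BJ)/def2-SVP to ωB97X-D/6-311+G(d,p)//B3LYP-D3(BJ)/def2-SVP, in electronic energy in the gas phase, raises the barrier, counted from the separated molecules, by 5.5 kcal/mol.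

And what does a surrounding medium do to the number? Two solvents enter here, each under two continuum models. For the first solvent, at B3LYP-D3(BJ)/def2-SVP, in electronic energy, a conductor-like polarizable continuum model of toluene in place of the gas phase moves the barrier, counted from the separated molecules, by 0.7 kcal/mol: the two values count as about the same. Under its other model, at B3LYP-D3(BJ)/def2-SVP, in electronic energy, the SMD (solvation model based on density) continuum model of toluene in place of the gas phase raises the barrier, counted from the separated molecules, by 1.6 kcal/mol. For the second solvent, at B3LYP-D3(BJ)/def2-SVP, in electronic energy, a conductor-like polarizable continuum model of acetonitrile in place of the gas phase raises the barrier, counted from the separated molecules, by 1.2 kcal/mol. Under its other model, at B3LYP-D3(BJ)/def2-SVP, in electronic energy, the SMD (solvation model based on density) continuum model of acetonitrile in place of the gas phase raises the barrier, counted from the separated molecules, by 1.8 kcal/mol.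

Where does the step lead once both new bonds stand?

The step shows a reaction energy of -10.8 kcal/mol in electronic energy between the minima at the two ends of the path at ωB97M-V/def2-TZVP//B3LYP-D3(BJ)/def2-SVP in the gas phase. The path has a reaction energy of -7.8 kcal/mol in electronic energy between the minima at the two ends of the path at B3LYP-D3(BJ)/def2-SVP in the gas phase.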